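Bonds to track in `C[C@H:1]1[CH:3]=[C:2](c2cccc(F)c2)[CH2:7][C:5]1=[O:8]>>C/[CH:1]=[CH:3]/[C:2](c1cccc(F)c1)=[CH2:7].[C-:5]#[O+:8]`: C1-C5 and C7-C5 break, and no pair of atoms that starts unbonded ends up bonded. The step drawn here, read from left to right, is a cheletropic loss of carbon monoxide from a cyclic ketone to a diene.

Now the reactant, atom by atom. It is a five-membered ring of C1, C3, C2, C7 and C5, with the ketone carbon C5 carrying O8. C5 is bonded to C1 on one side and to C7 on the other, so both bonds that break start at the carbonyl carbon. C1 carries a methyl group and one hydrogen, and it is drawn as a defined stereocentre. C3 carries one hydrogen and is double-bonded to C2. C2 carries the aryl group, a phenyl ring with fluorine at a meta position. C7 is a methylene group between C2 and C5. So the two carbons attached to C5 differ as drawn: C1 bears the methyl group and sits next to the alkene carbon C3, while C7 bears only hydrogens and sits next to the aryl-bearing C2.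

Then the redistribution of bonds. When C1-C5 and C7-C5 break, C5 leaves with O8 as a separate molecule of carbon monoxide. C5-O8 is drawn double in the ketone and triple in that product. The other four ring carbons, C1, C3, C2 and C7, end up as an open chain. C1-C3 rises to a double bond, drawn trans, with the methyl group on C1. C2-C7 rises to a double bond, and C7 becomes a terminal methylene. C3-C2 drops to a single bond, so the diene `[CH2:7]=[C:2](/[CH:3]=[CH:1]/C)c1cccc(F)c1` has the aryl group on an inner carbon, C2. C1 is an alkene carbon in the diene, and its stereocentre is gone. On the product side, C5 bears O8 alone, and the chain keeps the methyl group at C1 and the aryl group at C2.

At B3LYP-D3(BJ)/def2-SVP in the gas phase: electronic energies, counted from the minimum at the reactant end of the path; a bond's progress is the share made of its change in Wiberg bond order between the path's two ends. 52.9 kcal/mol is the barrier, +29.2 kcal/mol the reaction energy. At the saddle point C1-C5 measures 2.18 Å (bond order 0.36) and C7-C5 measures 2.05 Å (bond order 0.45). On the mean the two breaking bonds have come 58% of their way at the saddle point; the 333 steps of its class computed alike show a median of 58%, eight of ten between 56% and 60%: this step lies inside that span. Up to a reaction energy of +28.4 kcal/mol, their median, these steps make up the less uphill half, with saddle points at a median of 57%; the other half at 58%: within a point of each other: in this class the two halves do not part; this step is of the more uphill half. Three classes computed alike, in the order of their median reaction energies, each with that median and with the median of how far the bonds have come at its saddle points: a 1,3-dipolar cycloaddition of a nitrile ylide to an alkyne, 46 steps: -91.5 kcal/mol, 16%; a [2+2] cycloaddition of a ketene with an alkene to a cyclobutanone, 53 steps: -28.4 kcal/mol, 41%; this step's class, 333 steps: +28.4 kcal/mol, 58%. Within 2 points of the median of this step's class: there lie eight of ten or more of its steps, and so much a next step of the class has to allow for. On the same geometries the more reliable ωB97M-V/def2-TZVP gives this step a reaction energy of +24.3 kcal/mol. At ωB97M-V/def2-TZVP the median reaction energy for this step's class would be about +24 kcal/mol in place of +28.4 kcal/mol.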